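The drawing shows two molecules meeting: `C1(N(C)CC(=C1C(/[CH:3]=[CH:7]/C=C/c1ccccc1[N+](=O)[O-])=O)O)=O.[CH:2]1=[CH:8][CH:4]=[CH:1]C1>>C(=C\c1c(cccc1)[N+]([O-])=O)/[C@H:7]1[C@H:3](C(=O)C2C(N(CC=2O)C)=O)[C@H:1]2[CH:4]=[CH:8][C@@H:2]1C2`. On the left stands the substrate, a five-membered ring that holds a nitrogen with a methyl group, a ring carbonyl and a carbon with a hydroxyl group. The ring also carries a side-chain ketone. The ketone carbon is bonded to C3, and C3 and C7 are joined by a double bond. C7 is bonded to a further carbon-carbon double bond, and that one carries a benzene ring with a nitro group. The cyclopentadiene is also a five-membered ring: C2-C8 and C4-C1 are its double bonds, C8-C4 joins them, and one methylene carbon closes the ring between C2 and C1. In the product C7-C2 and C3-C1 are new bonds. C3-C7, C2-C8 and C4-C1 each drop to a single bond, and C8-C4 becomes double. The methylene carbon now bridges C2 and C1.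

The drawing shows a Diels-Alder reaction.

The forecaster saw the drawings, the changing bonds, the method and the questions, and no number. The forecaster reasoned that the ketone beside C3 would make the side chain a good acceptor. The forecaster thought that C7 would have the largest coefficient in the lowest empty orbital and would carry a partial positive charge. C2 should therefore attack C7 first, and the forecaster expected C7-C2 to be clearly more advanced than C3-C1 at the saddle. The forecaster judged that the vinyl group on C7 would keep that difference moderate. The forecaster guessed one distance for each new bond on these grounds.

For the barrier, the forecaster argued that a diene locked in its reactive shape should add easily to an activated enone. The forecaster reasoned that contact between the partners and the strong acceptor would both lower the barrier. The forecaster thought that the substituent on C7 would cost some of this back, because conjugation through the nitroaryl side would be partly lost at the transition state. The nitro group was expected to help only slightly. The forecaster weighed these effects and guessed one figure for the barrier.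

Now the calculation. OrbMol v2 (a neural network potential) yielded both energies and geometries. The potential imitates ωB97M-V with def2-TZVPD. A small network taught on like steps at the potential's target DFT level corrected both geometries and energies. Gas-phase electronic energy is meant, measured from the separate molecules.

The height comes first: the calculation shows a 12.0 kcal/mol barrier. The blind forecast of 11.0 kcal/mol for the barrier turned out 1.0 kcal/mol too low. The full step comes with an energy of reaction of -25.3 kcal/mol, between the isolated, relaxed molecules of the two sides. The barrier comes from a single initial conformer.

The bonds are the remaining question. Bond orders (Wiberg) and charges stem from GFN2-xTB. On the substrate side stands a C3-C7 bond order of 1.38 in the transition state. Within the cyclopentadiene ring there are a C2-C8 bond order of 1.42, a C8-C4 bond order of 1.41 and a C4-C1 bond order of 1.47. The substrate has taken up electron density at the transition state, and the cyclopentadiene has given up electron density at the transition state.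

The two new bonds remain. For C7-C2 there is a C7-C2 bond order of 0.35 at the saddle, alongside a C7-C2 distance of 2.13 Å in the transition state. The guess of 2.08 Å for C7-C2 turned out 0.05 Å too short. The finished bond comes to a C7-C2 distance of 1.57 Å at the path's product end. Its partner, once finished, comes to a C3-C1 distance of 1.58 Å at the path's end. For C3-C1 there is a C3-C1 bond order of 0.27 at the saddle point, alongside a C3-C1 distance of 2.26 Å at the transition state. The guess of 2.50 Å for C3-C1 ended up 0.24 Å too long. The carbonyl group on the alkene lies away from the diene (exo), and the other approach is not told here.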